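Which atoms react in this step, and what is joined to what on the product side?

Start at the reacting atoms of `C=C/[CH:7]=[N+:6](\C)[CH2-:8].COC[C:9]#[CH:2]>>C=C[C@@H:7]1[N:6](C)[CH2:8][C:9](COC)=[CH:2]1`: a vinyl group sits on C7, a methyl group on N6, and C8 is a methylene end, while C9 carries a methoxymethyl group and C2 a single hydrogen.

As drawn, from left to right, this step is a 1,3-dipolar cycloaddition of an azomethine ylide to an alkyne.

Take the left side first. The azomethine ylide has C7, N6 and C8 in a row, with a formal positive charge on N6 and a formal negative charge on C8, and C7 is joined to N6 by a double bond. The alkyne is a separate neutral molecule, with C2 at the end of its chain and a triple bond from C2 to C9. The right side holds one molecule, and it is neutral too. Two bonds form: C7-C2 and C8-C9. They close a ring of five atoms, with nitrogen as its one heteroatom. No bond breaks outright. C7-N6 drops to a single bond, and C2-C9, triple on the left, is a double bond in the ring. C7, bonded to N6, C2, the vinyl group and a hydrogen, is drawn as a stereocentre. The methoxymethyl group stands on the ring double bond, at C9, next to the new bond to C8.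

The two levels differ in how the energy is computed, not in the structures: the geometries are those of B3LYP-D3(BJ)/def2-SVP; the comparison is of electronic energies in the gas phase; each reaction energy is taken between the separate, relaxed molecules of the two sides.

This step's reaction energy reads -78.8 kcal/mol at B3LYP-D3(BJ)/def2-SVP and -84.4 kcal/mol at ωB97M-V/def2-TZVP; that is a shift of -5.6 kcal/mol.

Within the class, over 482 counted steps, the same change of level shifts the reaction energy by -3.8 kcal/mol in the median, by -5.5 kcal/mol to -1.4 kcal/mol in eight of ten; among those counted, this step lies under that span.

As to a further step of the class, take 3.8 kcal/mol off its reaction energy at B3LYP-D3(BJ)/def2-SVP to estimate the one at ωB97M-V/def2-TZVP, allowing 2.4 kcal/mol (how far that span reaches from its median); what the margin covers is the shift's spread among the counted steps, not the error of either level.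

Worked on this step, -78.8 kcal/mol less 3.8 kcal/mol makes -82.6 kcal/mol, against -84.4 kcal/mol at ωB97M-V/def2-TZVP, 1.8 kcal/mol away, inside the margin; since the margin is the span's longer side, a step beyond the end nearer the median can still lie inside it.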